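Which bonds have to be made and broken, atom by atom, in `c1ccc([N+:1](=[CH2:8])[O-:2])cc1.N#CC[CH:4]=[CH2:6]>>N#CC[C@@H:4]1[O:2][N:1](c2ccccc2)[CH2:8][CH2:6]1`?

The step drawn here, read from left to right, is a 1,3-dipolar cycloaddition of a nitrone to an alkene.

Two bonds form: C8-C6 joins the two molecules at one end, and O2-C4 joins them at the other. C8-N1 drops to a single bond, and C6-C4 drops to a single bond. No atom leaves its partner.

Take the molecules in turn. On the left stands the nitrone. C8 is a methylene carbon, doubly bonded to N1. N1 carries a phenyl group and a positive formal charge, and O2, bonded to N1, carries the negative formal charge. Its partner is allyl cyanide, a nitrile with an alkene at the other end of its chain. C6 is the methylene end of that alkene. C4, the other alkene carbon, carries one hydrogen and the cyanomethyl group.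

The right side holds one molecule, an isoxazolidine. Its saturated five-membered ring runs O2, N1, C8, C6, C4 and back to O2. N1 and O2 are neutral there, and N1 is bonded to O2, C8 and the phenyl group. C8 and C6 are ring methylene groups. C4 is bonded to O2, C6, hydrogen and the cyanomethyl group, and it is a stereocentre, drawn with one configuration.

The geometries come from B3LYP-D3(BJ)/def2-SVP and stay the same at both levels; the comparison is of electronic energies in the gas phase; each reaction energy is taken between the separate, relaxed molecules of the two sides. This step's reaction energy is -39.8 kcal/mol at M06-2X/def2-TZVP and -40.4 kcal/mol at ωB97M-V/def2-TZVP; that is a shift of -0.6 kcal/mol. Within the class, over 482 counted steps, the same change of level shifts the reaction energy by -1.6 kcal/mol in the median, by -2.5 kcal/mol to -0.8 kcal/mol in eight of ten; this step, one of those counted, lies over that span. With a further step of this class in hand, the reaction energy at ωB97M-V/def2-TZVP is estimated as the one at M06-2X/def2-TZVP less 1.6 kcal/mol, allowing 0.9 kcal/mol (how far the span above reaches from its median); the margin is on the shift between the two levels alone, not on how accurate either level is. Applied to this step, the rule turns -39.8 kcal/mol into -41.4 kcal/mol (less 1.6 kcal/mol), against -40.4 kcal/mol at ωB97M-V/def2-TZVP, 1.0 kcal/mol away, outside the margin.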